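`C[N:9]([CH:8]=[O:4])[SiH:6](C)C>>C/[N:9]=[CH:8]/[O:4][SiH:6](C)C`

`COC(OC)[C:8](=[O:4])[N:9](C)[SiH:6](C)C>>COC(OC)/[C:8]([O:4][SiH:6](C)C)=[N:9]\C`

As drawn, from left to right, either reaction is a 1,3-shift of a silyl group from nitrogen to oxygen.

Same in both: an amide nitrogen, N9, carries a methyl group and a dimethylsilyl group and is joined to the carbonyl carbon C8, whose oxygen is O4. The silicon, Si6, holds two methyl groups and one hydrogen, and all three stay on it throughout. In both reactions Si6-O4 forms and Si6-N9 breaks. In the same step N9-C8 rises to a double bond and C8-O4 drops to a single bond.

The one changed group is the one on C8. The hydrogen member is a silyl formamide, with a plain hydrogen there. The dimethoxymethyl member has a dimethoxymethyl group there instead: one carbon with a hydrogen and two methoxy groups. C8 stands between O4 and N9, so the changed group sits directly on the carbon whose two bonds change order, and C8 keeps the same three neighbours. None of the atoms inside the dimethoxymethyl group takes part in a drawn bond change.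

Both products are silyl imidates: the dimethylsilyl group sits on O4, and N9 has only its methyl group and C8 as neighbours.

For either member a barrier is the height above the reactant at its lowest located minimum; the level and the medium stay the same throughout: B3LYP-D3(BJ)/def2-SVP, in the gas phase; two barriers that lie 1.0 kcal/mol or less apart count as too close to call; each structure is optimised at B3LYP-D3(BJ)/def2-SVP, and the harmonic frequencies are computed on it at the same level; 298.15 K and 1 atm, ideal gas, are the conditions of the free energies.

The hydrogen member's barrier stands at 20.0 kcal/mol and the dimethoxymethyl member's at 17.9 kcal/mol in electronic energy; the gap is 2.1 kcal/mol, and the lower barrier is the dimethoxymethyl member's.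

For the hydrogen member the barrier in free energy is 20.2 kcal/mol, for the dimethoxymethyl member it is 18.0 kcal/mol; the gap is 2.2 kcal/mol, and the lower barrier is the dimethoxymethyl member's.

From electronic energy to free energy the hydrogen member's barrier moves by +0.2 kcal/mol and the dimethoxymethyl member's by +0.1 kcal/mol; taken as the dimethoxymethyl member's barrier less the hydrogen member's, the gap is -2.1 kcal/mol in electronic energy and -2.2 kcal/mol in free energy, a move of 0.1 kcal/mol.

For the 236 pairs counted in this class, which 163 reactions make up, a single barrier moves by a median of 0.6 kcal/mol, the gap of a pair by a median of 0.5 kcal/mol, signs left aside; eight of ten gaps stay within 1.2 kcal/mol; taken over the 158 pairs whose gap is called in electronic energy: the same order in free energy in 127, the other order in 2, too close to call in 29; the class's count takes in this pair too.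

Turning to a further pair of the class, take the gap in electronic energy as the estimate of the gap in free energy, usually to within 1.2 kcal/mol; a single barrier moves further, though by less than twice as much: 0.6 kcal/mol in the median against 0.5 kcal/mol; what is counted is what the change of the kind of energy does to a pair's gap, not the error of the harmonic treatment.

For this pair the gap's move is 0.1 kcal/mol: within the 1.2 kcal/mol that covers eight cases of ten; the dimethoxymethyl member has the lower barrier in electronic energy and in free energy alike: the order holds.

How often such an estimate holds was counted on some computed cases of the class; for further cases it may hold less often.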